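Look first at what sits on the reacting atoms of `CCC(=O)/[CH:9]=[CH:2]\[O:1][CH2:8][CH:7]=[CH2:3]`. O1 is an ether oxygen that joins the allyl methylene C8 to the vinyl carbon C2. C9, the other vinyl carbon, carries a propanoyl group, a ketone with an ethyl tail. At the end of the allyl arm stands the terminal methylene C3.

What has to happen to reach `CCC(=O)[C@@H:9]([CH2:3][CH:7]=[CH2:8])[CH:2]=[O:1]`? C9-C3 forms and O1-C8 breaks. C2-O1 rises to a double bond, which gives the aldehyde, and C8-C7 rises to a double bond as well. C9-C2 drops to a single bond and C7-C3 drops to a single bond. At the saddle point the reacting atoms form a ring of six atoms, in the chair shape, with the ketone carbonyl s-trans to the C9-C2 bond.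

How high would you put the climb from the structures alone? The forecaster reasoned that the ketone is conjugated with the enol ether and stabilises the reactant. It reasoned that this conjugation would be partly given up at the saddle point, which should push the barrier up. The forecaster argued that the carbonyl on the bond-forming carbon would help the new bond along. It thought that the cis double bond would add a small cost in the chair. On balance it expected a barrier slightly below that of the unsubstituted allyl vinyl ether. For the reaction energy, the forecaster reasoned that a new carbonyl double bond should release a good deal of energy. It expected the lost conjugation to trim that gain, while the two carbonyls of the product should keep some stabilisation.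

Now you need a convention: energies are given in electronic energy at ωB97M-V/def2-TZVP//B3LYP-D3(BJ)/def2-SVP in the gas phase, unless something else is named, and a barrier is counted from the reactant at its lowest located minimum. The saddle point stands at a barrier in electronic energy above the reactant at its lowest located minimum at ωB97M-V/def2-TZVP//B3LYP-D3(BJ)/def2-SVP in the gas phase that comes to 31.7 kcal/mol. On that height, the blind forecast of 27.0 kcal/mol for the barrier in electronic energy above the reactant at its lowest located minimum at ωB97M-V/def2-TZVP//B3LYP-D3(BJ)/def2-SVP in the gas phase came out 4.7 kcal/mol too low. For the two sides of the reaction the computed result is a -15.6 kcal/mol reaction energy in electronic energy between the separate, relaxed molecules of the two sides at ωB97M-V/def2-TZVP//B3LYP-D3(BJ)/def2-SVP in the gas phase. The blind forecast of -14.0 kcal/mol for the reaction energy in electronic energy between the separate, relaxed molecules of the two sides at ωB97M-V/def2-TZVP//B3LYP-D3(BJ)/def2-SVP in the gas phase came out 1.6 kcal/mol too high, which counts as a hit.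

From where else can you count? Starting at the other zero, you get a barrier in electronic energy above the minimum at the reactant end of the path at ωB97M-V/def2-TZVP//B3LYP-D3(BJ)/def2-SVP in the gas phase that comes to 31.7 kcal/mol.

What do other levels make of the same geometries? Side by side, the barrier in electronic energy above the reactant at its lowest located minimum in the gas phase, always with the saddle point and the minima on both sides as optimised at B3LYP-D3(BJ)/def2-SVP, comes to 26.8 kcal/mol at B3LYP-D3(BJ)/def2-SVP, 31.6 kcal/mol at M06-2X/6-311+G(d,p), 32.4 kcal/mol at M06-2X/6-31G(d), 28.9 kcal/mol at PBE0-D3(BJ)/def2-TZVP and 31.7 kcal/mol at ωB97M-V/def2-TZVP. Against the geometry's own level, going from B3LYP-D3(BJ)/def2-SVP to PBE0-D3(BJ)/def2-TZVP//B3LYP-D3(BJ)/def2-SVP, in electronic energy in the gas phase, raises the barrier, counted from the reactant at its lowest located minimum, by 2.1 kcal/mol. Next, going from B3LYP-D3(BJ)/def2-SVP to M06-2X/6-311+G(d,p)//B3LYP-D3(BJ)/def2-SVP, in electronic energy in the gas phase, raises the barrier, counted from the reactant at its lowest located minimum, by 4.8 kcal/mol. Finally, going from B3LYP-D3(BJ)/def2-SVP to M06-2X/6-31G(d)//B3LYP-D3(BJ)/def2-SVP, in electronic energy in the gas phase, raises the barrier, counted from the reactant at its lowest located minimum, by 5.6 kcal/mol.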